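`C[C:3]1=[CH:6][CH2:5][S:2](=O)(=O)[CH2:1][CH:10]=[C:8]1Br`

I start with the sulfur. S2 carries two oxygens and is bonded to two methylene carbons, C1 and C5. C5 is joined to C6, and C6 is double-bonded to C3, which carries a methyl group. C1 is joined to C10, and C10 is double-bonded to C8, which carries the bromine. C3 and C8 are bonded to each other, so the chain closes. The ring as drawn has seven members.

Now the step as drawn: `C[C:3]1=[CH:6][CH2:5][S:2](=O)(=O)[CH2:1][CH:10]=[C:8]1Br>>C/[C:3]([CH:6]=[CH2:5])=[C:8](\Br)[CH:10]=[CH2:1].O=[S:2]=O`.

The step drawn here, read from left to right, is a cheletropic loss of sulfur dioxide from a 2,7-dihydrothiepine 1,1-dioxide to a hexa-1,3,5-triene whose middle double bond is cis along the chain.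

In the triene that forms, the chain runs cis through the middle double bond, so the two other groups on that bond, one of them a methyl group, stand cis to each other; whether the bond is labelled E or Z depends only on the priority ranks of its groups.

I read the changes off the drawing. Two bonds break: C5-S2 and C1-S2. The sulfur leaves with its two oxygens. C5-C6, C3-C8 and C10-C1 each rise to a double bond. C6-C3 and C8-C10 each drop to a single bond.

Four things are open. How high is the saddle point between these two ends? How does that height move from one kind of energy to the next? From which minimum do I count it? Where does the step lead?

I fix the convention now. The level is ωB97M-V/def2-TZVP//B3LYP-D3(BJ)/def2-SVP in the gas phase, the energies are given in electronic energy and a barrier is counted from the reactant at its lowest located minimum, unless something else is named.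

I begin with the bare energy. The calculation finds a barrier that comes to 38.7 kcal/mol above the reactant at its lowest located minimum, in electronic energy at ωB97M-V/def2-TZVP//B3LYP-D3(BJ)/def2-SVP in the gas phase.

Next comes the zero-point term. Zero-point energy is the vibrational energy a molecule keeps even in its lowest vibrational state. With that term included, I write down a barrier that comes to 35.7 kcal/mol above the reactant at its lowest located minimum, in electronic energy with zero-point energy at ωB97M-V/def2-TZVP//B3LYP-D3(BJ)/def2-SVP in the gas phase.

I move on to enthalpy. Here the step has a barrier that comes to 36.4 kcal/mol above the reactant at its lowest located minimum, in enthalpy at ωB97M-V/def2-TZVP//B3LYP-D3(BJ)/def2-SVP in the gas phase.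

Free energy is next, in its harmonic form. The step now shows a barrier that comes to 33.7 kcal/mol above the reactant at its lowest located minimum, in free energy (harmonic, 1 atm) at ωB97M-V/def2-TZVP//B3LYP-D3(BJ)/def2-SVP in the gas phase.

I change the treatment of the low modes. Now I have a barrier that comes to 34.3 kcal/mol above the reactant at its lowest located minimum, in free energy (low modes after Grimme, 1 atm) at ωB97M-V/def2-TZVP//B3LYP-D3(BJ)/def2-SVP in the gas phase.

I change the standard state, and I keep both treatments. The harmonic form gives a barrier that comes to 33.7 kcal/mol above the reactant at its lowest located minimum, in free energy (harmonic, 1 M) at ωB97M-V/def2-TZVP//B3LYP-D3(BJ)/def2-SVP in the gas phase. The Grimme form gives a barrier that comes to 34.3 kcal/mol above the reactant at its lowest located minimum, in free energy (low modes after Grimme, 1 M) at ωB97M-V/def2-TZVP//B3LYP-D3(BJ)/def2-SVP in the gas phase.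

I also want the shifts on their own, one kind at a time. At B3LYP-D3(BJ)/def2-SVP in the gas phase, electronic energy with zero-point energy in place of electronic energy lowers the barrier, counted from the reactant at its lowest located minimum, by 3.0 kcal/mol. At B3LYP-D3(BJ)/def2-SVP in the gas phase, enthalpy in place of electronic energy lowers the barrier, counted from the reactant at its lowest located minimum, by 2.3 kcal/mol. At B3LYP-D3(BJ)/def2-SVP in the gas phase, free energy (harmonic, 1 atm) in place of electronic energy lowers the barrier, counted from the reactant at its lowest located minimum, by 5.0 kcal/mol. At B3LYP-D3(BJ)/def2-SVP in the gas phase, free energy (low modes after Grimme, 1 atm) in place of electronic energy lowers the barrier, counted from the reactant at its lowest located minimum, by 4.4 kcal/mol.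

Now the starting point. The drawing has one reactant and one molecule to count from. The minimum on the path itself is a starting point of its own. From there I note a barrier that comes to 38.7 kcal/mol above the minimum at the reactant end of the path, in electronic energy at ωB97M-V/def2-TZVP//B3LYP-D3(BJ)/def2-SVP in the gas phase.

That leaves the far end of the step, where the triene and the sulfur dioxide stand.

The step has a 23.3 kcal/mol reaction energy between the minima at the two ends of the path, in electronic energy at ωB97M-V/def2-TZVP//B3LYP-D3(BJ)/def2-SVP in the gas phase.

The step shows a 13.8 kcal/mol reaction energy between the minima at the two ends of the path, in electronic energy at B3LYP-D3(BJ)/def2-SVP in the gas phase.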